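Which bonds have to be made and broken in `[CH2:3]=[S+:1][O-:5].CCC(=O)/[CH:6]=[CH:9]\C>>CCC(=O)[C@H:6]1[CH2:3][S:1][O:5][C@H:9]1C`? C3-C6 and O5-C9 are the two new bonds. No bond breaks outright as drawn. C3-S1 drops to a single bond, and C6-C9 drops to a single bond.

The step drawn here, read from left to right, is a 1,3-dipolar cycloaddition of a sulfine (a thiocarbonyl oxide) to an alkene.

What are the two molecules on the left? The sulfine `[CH2:3]=[S+:1][O-:5]` is a chain of three heavy atoms: the methylene end C3 is double-bonded to S1, which carries a positive formal charge, and S1 is bonded to O5, which carries a negative one. The alkene `C/[CH:9]=[CH:6]\C(=O)CC` has one hydrogen on each of its two double-bonded carbons. C6 also bears the propanoyl group, and C9 bears a methyl group. The drawn double bond has these two groups cis to each other.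

What stands on the right? The product `CCC(=O)[C@H:6]1[CH2:3][S:1][O:5][C@H:9]1C` is a neutral molecule with a five-membered ring, which runs C6, C3, S1, O5, C9 and back to C6. C3 is now a ring methylene between C6 and S1, and S1 joins C3 to O5. C6 and C9 are both drawn as stereocentres, each with one hydrogen.

The energies are electronic, in the gas phase; the geometries come from B3LYP-D3(BJ)/def2-SVP and stay the same at both levels; each reaction energy is taken between the separate, relaxed molecules of the two sides.

The reaction energy of this step is -44.8 kcal/mol at B3LYP-D3(BJ)/def2-SVP, -36.9 kcal/mol at ωB97M-V/def2-TZVP: the reaction energy shifts by +7.9 kcal/mol.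

For this class (512 counted steps), the same change of level shifts the reaction energy by +8.1 kcal/mol in the median, by +6.5 kcal/mol to +9.6 kcal/mol in eight of ten; among those counted, this step lies inside that span.

With a further step of this class in hand, the class's rule gives that step's reaction energy at ωB97M-V/def2-TZVP as the one at B3LYP-D3(BJ)/def2-SVP plus 8.1 kcal/mol, with a margin of 1.6 kcal/mol (how far that span reaches from its median); such a margin covers the move from one level to the other and says nothing of the error left at the second.

Worked on this step, -44.8 kcal/mol plus 8.1 kcal/mol makes -36.7 kcal/mol, where ωB97M-V/def2-TZVP gives -36.9 kcal/mol; the difference, 0.2 kcal/mol, is inside the margin.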